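`C[C:7](=[S:8])[O:4][c:1]1ccccc1Oc1ccccc1>>C[C:7]([S:8][c:1]1ccccc1Oc1ccccc1)=[O:4]`

`C[C:7](=[S:8])[O:4][c:1]1ccccc1-c1ccccc1Cl>>C[C:7]([S:8][c:1]1ccccc1-c1ccccc1Cl)=[O:4]`

The two reactions shown share their class: either one, taken from left to right as drawn, is a 1,3 shift of an aryl group from oxygen to sulfur in O-aryl thiono compounds.

One substituent separates the two reactions: the phenoxy member carries a phenoxy group at the position where the 2-chlorophenyl member carries a 2-chlorophenyl group. On the left-hand side of each reaction stands a thiono compound: C7 bears a methyl group, a double bond to S8 and a single bond to O4, and O4 is joined to the ring carbon C1. On the right-hand side stands its isomer, with the ring attached through sulfur. For both members, two drawn bonds differ between the sides: the C1-S8 bond is new on the right-hand side, and the C1-O4 bond is gone from it. Between the same atoms, O4-C7 rises to a double bond and C7-S8 drops to a single bond. The varied group sits on the ring that contains C1, on the ring carbon directly next to C1, and it occupies this position on both sides of each reaction. It therefore stands on none of the atoms whose bonds change, but next to one of them. In the phenoxy member, an ether oxygen links that ring carbon to an unsubstituted benzene ring. In the 2-chlorophenyl member, a direct carbon-carbon bond links that ring carbon to a second benzene ring, and the chlorine lies further off, on the carbon of this second ring adjacent to the point of attachment.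

Only the kind of energy changes; level and medium stay B3LYP-D3(BJ)/def2-SVP and the gas phase; a difference of 1.0 kcal/mol or less is too close to call; above that, the lower reaction energy is the more negative or less positive one; the structures of reactants and products were optimised once, at B3LYP-D3(BJ)/def2-SVP, and their harmonic frequencies come from that level too; both reaction energies are defined alike: the difference between the reactant and the product, each at its lowest located minimum, with the left-hand side subtracted; zero-point correction means adding, for each molecule, the energy that its harmonic vibrations keep at absolute zero.

For the reaction energy in electronic energy the calculation returns -11.9 kcal/mol for the phenoxy member and -10.5 kcal/mol for the 2-chlorophenyl member; the phenoxy member's reaction energy is the lower of the two, by 1.4 kcal/mol.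

The phenoxy member's reaction energy in the zero-point-corrected energy amounts to -12.6 kcal/mol, the 2-chlorophenyl member's to -11.2 kcal/mol; the two differ by 1.4 kcal/mol, with the phenoxy member the lower.

The 2-chlorophenyl member's reaction energy less the phenoxy member's equals the energy of an exchange on paper, in which the 2-chlorophenyl member's reaction runs forwards and the phenoxy member's backwards.

The phenoxy member's reaction energy shifts by -0.7 kcal/mol between electronic energy and the zero-point-corrected energy; the 2-chlorophenyl member's shifts by -0.7 kcal/mol; the difference is +1.4 kcal/mol both times: unchanged to the tenth.

Within the class (160 counted pairs from 145 reactions), 0.1 kcal/mol is the median size of a difference's change, 0.6 kcal/mol that of a reaction energy's shift; in eight pairs out of ten the change is 0.1 kcal/mol or less; ranking is possible in electronic energy for 60 pairs: in the zero-point-corrected energy the ranking comes out the same in 57, opposite in none, too close to call in 3; the pairs counted for the class include this pair.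

On a further pair from this class, take the difference as it stands in electronic energy and use that value in the zero-point-corrected energy: eight pairs out of ten stay within 0.1 kcal/mol; the ranking is kept in 57 of 60 ranked pairs; one reaction energy alone shifts by 0.6 kcal/mol in the median, at least double the 0.1 kcal/mol of a difference; the accuracy of the harmonic treatment is not what these counts test.

In this pair the difference is the same to the tenth at both settings, within the rule's 0.1 kcal/mol; and the phenoxy member keeps the lower reaction energy from electronic energy to the zero-point-corrected energy.

How often such an estimate holds was counted on some computed cases of the class; for further cases it may hold less often.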